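`CC(=O)[N-:1]/[N+:2](C)=[N:4]/C.C/[CH:7]=[CH:6]/C>>CC(=O)[N:1]1[N:2](C)[N:4](C)[C@@H:7](C)[C@@H:6]1C`

`CC(=O)[N-:1]/[N+:2](C)=[N:4]/C.CO/[CH:6]=[CH:7]/C>>CO[C@@H:6]1[N:1](C(C)=O)[N:2](C)[N:4](C)[C@H:7]1C`

The two reactions shown share their class: either one, taken from left to right as drawn, is a 1,3-dipolar cycloaddition of an azimine to an alkene.

The left-hand side of the methyl member and of the methoxy member holds the same azimine: a chain of three nitrogens in which N1 carries the acetyl group and a formal negative charge, N2 carries a methyl group and a formal positive charge, and N4, joined to N2 by a double bond, carries a methyl group. Beside it stands an alkene with the double bond C6-C7, and C7 bears a methyl group in both reactions. On the right-hand side each member has one molecule, a ring of five atoms built from N1, N2, N4, C7 and C6, in which the formal charges are gone. Two bonds form in both reactions, N4-C7 and N1-C6, and these close the ring. N4-N2 drops to a single bond, and C7-C6 drops to a single bond. The one changed group is the substituent on C6: a methyl group in the methyl member, a methoxy group in the methoxy member. On the left-hand side this group sits on the alkene carbon C6, an atom whose bonds change; on the right-hand side it sits on that same atom, now a ring carbon bonded to N1.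

Neither the kind of energy nor the level changes: each number is an electronic reaction energy at B3LYP-D3(BJ)/def2-SVP; in the solvent model no structure is relaxed again: reactants and products stand as optimised in the gas phase; which member has the lower, that is the more negative, reaction energy is said only for differences above 1.0 kcal/mol; both reaction energies are defined alike: the difference between the separate, relaxed molecules of the two sides, with the left-hand side subtracted. The methyl member's reaction energy in the gas phase amounts to -45.5 kcal/mol, the methoxy member's to -50.6 kcal/mol; the difference comes to 5.1 kcal/mol, and the lower value belongs to the methoxy member. In a conductor-like polarizable continuum model of acetonitrile the methyl member shows a reaction energy of -40.8 kcal/mol, the methoxy member one of -44.3 kcal/mol: the methoxy member is lower in reaction energy by 3.5 kcal/mol. Run the methoxy member's reaction forwards and the methyl member's backwards, on paper: the energy of that exchange is the methoxy member's reaction energy less the methyl member's. The shifts from the gas phase to the conductor-like model of acetonitrile are +4.7 kcal/mol (the methyl member) and +6.3 kcal/mol (the methoxy member); the difference reads -5.1 kcal/mol in the gas phase and -3.5 kcal/mol in the conductor-like model of acetonitrile and so changes by 1.6 kcal/mol. For 289 pairs from 214 reactions of the class, a pair's difference changes by a median of 1.0 kcal/mol, against 6.1 kcal/mol for a reaction energy alone, both as sizes; in eight pairs out of ten the change is 1.7 kcal/mol or less; of 224 pairs with a lower member in the gas phase, that member is still the lower in the conductor-like model of acetonitrile in 193, the other one in 1, and the call is too close in 30; this pair was itself counted. On a further pair from this class, take the difference as it stands in the gas phase and use that value in the conductor-like model of acetonitrile: eight pairs out of ten stay within 1.7 kcal/mol; the ranking is kept in 193 of 224 ranked pairs; one reaction energy alone shifts by 6.1 kcal/mol in the median, at least double the 1.0 kcal/mol of a difference; the accuracy of the continuum model is not what these counts test. The rule, applied to this pair, misses by 1.6 kcal/mol, within the 1.7 kcal/mol allowed; the methoxy member stays the lower member, in the gas phase and in the conductor-like model of acetonitrile.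

How often such an estimate holds was counted on some computed cases of the class; for further cases it may hold less often.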